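Bonds to make and break, labels from `O=C[C:4](/[CH:2]=[CH:9]\[CH:7]=[CH2:6])=[C:8]=[O:1]>>O=C[C:4]1=[CH:2][CH:9]=[CH:7][CH2:6][C:8]1=[O:1]`: C8-C6 is the one to make, and the list of bonds to break is empty. As drawn, from left to right, this step is a six-electron ring closure of a dienylketene to a cyclohexa-2,4-dienone.

Reactant. C4 is the branch point: it carries an aldehyde group, is double-bonded to the ketene carbon C8, and is single-bonded to C2. C8 carries O1 and bears no hydrogen. From C2 the chain runs through C9 and C7 to C6, with a double bond between C2 and C9, a single bond between C9 and C7, and a double bond between C7 and C6. C2, C9 and C7 each bear one hydrogen, and C6 is a methylene end with two. Across the C2-C9 double bond, C4 and C7 are drawn cis.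

Now the changes. C8-C6 is the new bond, joining the ketene carbon to the methylene end. C8-C4 drops to a single bond. C4-C2 rises to a double bond. C2-C9 drops to a single bond. C9-C7 rises to a double bond. C7-C6 drops to a single bond. C8-O1 is drawn as a double bond on both sides of the arrow. The aldehyde group is drawn the same on both sides too, and no hydrogen moves in this step.

What is new in the product is a six-membered ring of carbons, closed by C8-C6. C8 is now a ring ketone carbon and C6 a ring methylene, and C4 bears the aldehyde group right beside that ketone.

The geometries come from B3LYP-D3(BJ)/def2-SVP; the barriers, electronic energies in the gas phase, count from the reactant at its lowest located minimum. From B3LYP-D3(BJ)/def2-SVP to ωB97M-V/def2-TZVP this step's barrier goes from 8.8 kcal/mol to 11.4 kcal/mol: by +2.6 kcal/mol. Among the 66 steps of its class computed alike the median move is +2.7 kcal/mol; between +2.2 kcal/mol and +3.2 kcal/mol lie eight of ten: this step lies inside that span. Add the class's median to a barrier at B3LYP-D3(BJ)/def2-SVP: in eight of ten or more of these steps the sum lay within 0.5 kcal/mol of the barrier at ωB97M-V/def2-TZVP; on a next step of the class allow for as much. On this step itself 8.8 kcal/mol with the median added gives 11.5 kcal/mol, 0.1 kcal/mol from the 11.4 kcal/mol at ωB97M-V/def2-TZVP: within that allowance; with nothing added the two barriers lie 2.6 kcal/mol apart; this step is itself among the 66 steps counted.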